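`CC(=O)OC[C:5]1=[CH:7][C@H:4](C)[S:8](=O)(=O)[CH2:1]1>>CC(=O)OC[C:5](/[CH:7]=[CH:4]/C)=[CH2:1].O=[S:8]=O`

`CC(C)[C:5]1=[CH:7][C@H:4](C)[S:8](=O)(=O)[CH2:1]1>>CC(C)[C:5](/[CH:7]=[CH:4]/C)=[CH2:1].O=[S:8]=O`

The two reactions drawn here belong to one class: read from left to right, each is a cheletropic loss of sulfur dioxide from a 3-sulfolene to a diene.

Both the acetoxymethyl member and the isopropyl member start from the same kind of ring: a sulfolene, five-membered, made of four carbons and one sulfur. Sulfur S8 carries two oxygens and is bonded to the ring carbons C1 and C4. C1 is a methylene carbon; C4 is a stereocentre and carries a methyl group. The ring's double bond joins C5 and C7, with C7 bonded to C4 and C5 bonded to C1. In both reactions the same two bonds break, C4-S8 and C1-S8, and S8 emerges with its two oxygens as sulfur dioxide. Within the four ring carbons, C4-C7 rises to a double bond, C5-C1 rises to a double bond, and C7-C5 drops to a single bond. The one group that is changed stands on C5, an atom of the ring's double bond and the direct neighbour of C1, whose bond to S8 breaks. It is an acetoxymethyl group in the acetoxymethyl member and an isopropyl group in the isopropyl member. Each member's diene is open-chain and carries that group on C5 and the methyl group on C4, with C4-C7 drawn trans.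

At 1.0 kcal/mol or less a gap counts as too close to call; all barriers here are electronic energies from one level, B3LYP-D3(BJ)/def2-SVP; one set of geometries, from the gas phase, serves both media; either member's barrier starts from the reactant at its lowest located minimum. The barriers in the gas phase are 16.2 kcal/mol for the acetoxymethyl member and 19.5 kcal/mol for the isopropyl member: the two lie 3.3 kcal/mol apart, and the acetoxymethyl member has the lower barrier. In a conductor-like polarizable continuum model of acetonitrile the calculation gives 18.6 kcal/mol for the acetoxymethyl member and 20.1 kcal/mol for the isopropyl member, a gap of 1.5 kcal/mol with the acetoxymethyl member as the lower. Between the gas phase and the conductor-like model of acetonitrile the two barriers move by +2.4 kcal/mol (the acetoxymethyl member) and +0.6 kcal/mol (the isopropyl member); the gap between the two, counted as the isopropyl member's barrier less the acetoxymethyl member's, changes from +3.3 kcal/mol to +1.5 kcal/mol, by 1.8 kcal/mol. Taking the counted pairs of the class together, 397 pairs of 293 reactions, 0.9 kcal/mol is the median size of a barrier's move and 0.7 kcal/mol that of a gap's; eight of ten gaps move by 1.5 kcal/mol or less; where the gap is called in the gas phase, in 225 pairs, the order holds in the conductor-like model of acetonitrile in 173, turns in 1 and is too close to call in 51; the count holds this pair too. As for a further pair of this class, take the gap in the gas phase as the estimate of the gap in the conductor-like model of acetonitrile, usually to within 1.5 kcal/mol; a single barrier moves further, though by less than twice as much: 0.9 kcal/mol in the median against 0.7 kcal/mol; how true the continuum model is lies outside these numbers. This pair's own move of the gap, 1.8 kcal/mol, lies beyond the 1.5 kcal/mol of eight in ten; the pair's order holds: the acetoxymethyl member has the lower barrier in the gas phase and in the conductor-like model of acetonitrile.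

How often such an estimate holds was counted on some computed cases of the class; for further cases it may hold less often.

With the geometries unchanged, a better level, ωB97M-V/def2-TZVP, gives gas-phase barriers of 30.7 kcal/mol for the acetoxymethyl member and 33.6 kcal/mol for the isopropyl member.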